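What sits on the reacting atoms of `CCO[C:6]1=[CH:1][CH2:4][S:8](=O)(=O)[CH2:10][CH:2]=[CH:7]1>>CCO/[C:6]([CH:1]=[CH2:4])=[CH:7]/[CH:2]=[CH2:10].O=[S:8]=O`? C4 and C10 are the two ring methylene carbons bonded to the sulfur S8, which carries two oxygens. C4 is joined to C1 and C10 to C2, and the ethoxy group stands on C6, which is joined to both C1 and C7. The drawn ring has seven members. The bonds C4-S8 and C10-S8 break, so the sulfur leaves with its two oxygens. C4-C1 rises to a double bond, C6-C7 rises to a double bond and C2-C10 rises to a double bond. C1-C6 drops to a single bond and C7-C2 drops to a single bond. The step drawn here, read from left to right, is a cheletropic loss of sulfur dioxide from a 2,7-dihydrothiepine 1,1-dioxide to a hexa-1,3,5-triene whose middle double bond is cis along the chain.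

How hard should that be? The forecaster reasoned that both bonds to sulfur would break in one concerted event. It reasoned that the ethoxy group on C6 should push electron density into the forming triene. It expected that donation to lower the barrier relative to the parent ring. And where should the step end? The forecaster reasoned that the step would lose bond count and should be uphill in electronic energy. It thought that the gain in conjugation would offset part of that cost.

Which number is meant by the barrier? Kind of energy, zero, level and medium all have to be named. Energies are given in electronic energy at ωB97M-V/def2-TZVP//B3LYP-D3(BJ)/def2-SVP in the gas phase, unless something else is named, and a barrier is counted from the reactant at its lowest located minimum. The calculation gives a barrier of 38.2 kcal/mol in electronic energy above the reactant at its lowest located minimum at ωB97M-V/def2-TZVP//B3LYP-D3(BJ)/def2-SVP in the gas phase. The blind forecast of 30.0 kcal/mol for the barrier in electronic energy above the reactant at its lowest located minimum at ωB97M-V/def2-TZVP//B3LYP-D3(BJ)/def2-SVP in the gas phase lies 8.2 kcal/mol under the calculated value.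

What does zero-point energy do to that figure? Going from electronic energy to electronic energy with zero-point energy at B3LYP-D3(BJ)/def2-SVP in the gas phase lowers the barrier, counted from the reactant at its lowest located minimum, by 2.5 kcal/mol. With zero-point energy included, the step shows a barrier of 35.7 kcal/mol in electronic energy with zero-point energy above the reactant at its lowest located minimum at ωB97M-V/def2-TZVP//B3LYP-D3(BJ)/def2-SVP in the gas phase.

The enthalpy of activation is the difference in enthalpy between the saddle point and the reactant, the heat that must be taken up at constant pressure to reach the saddle point. Going from electronic energy to enthalpy at B3LYP-D3(BJ)/def2-SVP in the gas phase lowers the barrier, counted from the reactant at its lowest located minimum, by 2.0 kcal/mol. The step then shows a barrier of 36.2 kcal/mol in enthalpy above the reactant at its lowest located minimum at ωB97M-V/def2-TZVP//B3LYP-D3(BJ)/def2-SVP in the gas phase.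

What of free energy, with every mode harmonic? Going from electronic energy to free energy (harmonic, 1 atm) at B3LYP-D3(BJ)/def2-SVP in the gas phase lowers the barrier, counted from the reactant at its lowest located minimum, by 3.5 kcal/mol. That treatment places the step at a barrier of 34.7 kcal/mol in free energy (harmonic, 1 atm) above the reactant at its lowest located minimum at ωB97M-V/def2-TZVP//B3LYP-D3(BJ)/def2-SVP in the gas phase. And the low modes? Going from electronic energy to free energy (low modes after Grimme, 1 atm) at B3LYP-D3(BJ)/def2-SVP in the gas phase lowers the barrier, counted from the reactant at its lowest located minimum, by 3.2 kcal/mol. That treatment yields a barrier of 35.0 kcal/mol in free energy (low modes after Grimme, 1 atm) above the reactant at its lowest located minimum at ωB97M-V/def2-TZVP//B3LYP-D3(BJ)/def2-SVP in the gas phase.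

The standard state is the last thing to ask about. In the other standard state the harmonic count comes to a barrier of 34.7 kcal/mol in free energy (harmonic, 1 M) above the reactant at its lowest located minimum at ωB97M-V/def2-TZVP//B3LYP-D3(BJ)/def2-SVP in the gas phase. The low-mode count in that state comes to a barrier of 35.0 kcal/mol in free energy (low modes after Grimme, 1 M) above the reactant at its lowest located minimum at ωB97M-V/def2-TZVP//B3LYP-D3(BJ)/def2-SVP in the gas phase.

So far the zero has been the reactant at its lowest located minimum. What if the count starts at the end of the path itself? Counted from there, the saddle point shows a barrier of 35.7 kcal/mol in electronic energy above the minimum at the reactant end of the path at ωB97M-V/def2-TZVP//B3LYP-D3(BJ)/def2-SVP in the gas phase.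

Where does the step lead? The step costs a reaction energy of 20.6 kcal/mol in electronic energy between the separate, relaxed molecules of the two sides at ωB97M-V/def2-TZVP//B3LYP-D3(BJ)/def2-SVP in the gas phase. The blind forecast of 10.0 kcal/mol for the reaction energy in electronic energy between the separate, relaxed molecules of the two sides at ωB97M-V/def2-TZVP//B3LYP-D3(BJ)/def2-SVP in the gas phase lies 10.6 kcal/mol under the calculated value. The path ends show a reaction energy of 21.5 kcal/mol in electronic energy between the minima at the two ends of the path at ωB97M-V/def2-TZVP//B3LYP-D3(BJ)/def2-SVP in the gas phase. The same minima show a reaction energy of 9.5 kcal/mol in electronic energy between the minima at the two ends of the path at B3LYP-D3(BJ)/def2-SVP in the gas phase.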